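What does it take to get from one side to the other in `CCC[C:6]([N:7](C)[CH2:5][CH:4]=[CH2:2])=[CH2:3]>>CCC/[C:6](=[N:7]/C)[CH2:3][CH2:2][CH:4]=[CH2:5]`, and how high is the barrier on the way?

Start with the bonds that have to be made and broken: C3-C2 forms, and N7-C5 breaks. To see what those labels mean, read the left-hand structure atom by atom. N7 is a tertiary amine nitrogen with three carbons on it: a methyl group, C6 and C5. C6 is an alkene carbon that bears a propyl chain and is double-bonded to the terminal methylene C3. C5 is a methylene joined to C4, and C4 is double-bonded to the terminal methylene C2, so N7 carries an allyl group.

Now walk along the chain C3, C6, N7, C5, C4, C2. That is six atoms in a row, with a double bond at each end and N7-C5 in the middle. The new bond joins the two ends of this chain, and the atoms in between have to settle their bonds as well. C3-C6 drops to a single bond, and C6-N7 rises to a double bond. On the other side, C5-C4 rises to a double bond, and C4-C2 drops to a single bond. That makes six bonds that change in the same step: one forms, one breaks, two rise to double bonds and two drop to single bonds.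

The product is an imine. C6 carries the propyl chain and a new four-carbon chain running through C3, C2, C4 and C5, and N7 keeps its methyl group. C5 starts out bonded to N7 and ends as the terminal methylene of the alkene. C2 starts as a terminal carbon and ends inside the chain, bonded to C3 and C4. At the saddle point these six reacting atoms form a ring, and its shape is a chair.

No structure was relaxed in a solvent: each number there rests on single points at the gas-phase geometries and is set against the gas phase; energies are electronic, at B3LYP-D3(BJ)/def2-SVP, the barrier counted from the minimum at the reactant end of the path; 0.5 kcal/mol or less counts as about the same. For the step as drawn, the calculation finds a barrier of 34.7 kcal/mol in the gas phase. In the conductor-like model acetonitrile raises the barrier by 0.2 kcal/mol and toluene raises it by 0.1 kcal/mol: both count as about the same as in the gas phase. In SMD acetonitrile raises the barrier by 0.1 kcal/mol and toluene leaves it unchanged to the tenth of a kcal/mol: both count as about the same as in the gas phase. For each solvent the two continuum models, the conductor-like one and SMD, give barriers within 0.5 kcal/mol of each other. Charges are IAO charges. As drawn, the labelled atoms are C3 and C6 of the alkene on nitrogen, N7 itself, and C5, C4 and C2 of the allyl group: at them C3-C2 forms, N7-C5 breaks, C6-N7 rises to a double bond, C5-C4 rises to a double bond, C3-C6 drops to a single bond and C4-C2 drops to a single bond. The labelled atoms bear about as much charge, whatever its sign, at the transition state as at the reactant end of the path. In every 100 steps computed alike whose labelled atoms bear about as much charge, signs aside, at the transition state, acetonitrile in the conductor-like model lowers the barrier in 51, raises it in 16 and leaves it about the same in 33: this step belongs to the 33 with about the same barrier; in SMD acetonitrile leaves this step's barrier about the same.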